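I look at the drawing: `C[N:9]([SiH3:7])[C:5](c1ccncc1)=[O:1]>>C/[N:9]=[C:5](\c1ccncc1)[O:1][SiH3:7]`. The forecaster pictured silicon held between N9 and O1 with both bonds partly present. As drawn, from left to right, this step is a 1,3-shift of a silyl group from nitrogen to oxygen.

I read the left side atom by atom. N9 bears a methyl group, the silyl group and C5. C5 bears a pyridine ring and a double bond to O1. Now the right side. Si7 stands on O1, and N9 is joined to C5 by a double bond. So Si7-N9 breaks and Si7-O1 forms. N9-C5 rises to a double bond. C5-O1 drops to a single bond. The methyl group and the pyridine ring stay as drawn on both sides.

Now I follow the forecaster from those structures. The forecaster reasoned that silicon could expand its coordination. The forecaster argued that a small silyl group would migrate easily. It thought the hypervalent silicon would cost energy. The forecaster judged that the methyl group on N9 would lower the barrier slightly. It reasoned that the pyridyl ring on C5 would raise the barrier a little. From the structures one would expect both silicon bonds to be stretched at the transition state. The forecaster expected Si7-N9 to be stretched somewhat more than Si7-O1. It concluded that the transition state would be central.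

That closes the forecast. I turn to the calculation and take one question at a time. What does the saddle point look like as a vibration? The optimised structure has a single imaginary frequency of 275i cm-1. The path has a single stage. Si7-O1 makes up 54% of the stretching of the two forming and breaking bonds in the imaginary mode. Si7-N9 makes up 46% of the stretching of the two forming and breaking bonds in the imaginary mode.

I take the new bond to oxygen now. The optimised structures have an Si7-O1 distance of 1.72 Å at the product end of the path and an Si7-O1 distance of 1.93 Å at the transition state. The forecast of 1.95 Å for Si7-O1 is 0.02 Å longer than the calculated value and counts as a hit.

The bond to nitrogen comes next. In the computed path I find an Si7-N9 distance of 1.80 Å at the reactant end of the path and an Si7-N9 distance of 2.02 Å at the transition state. The forecast of 2.05 Å for Si7-N9 is 0.03 Å longer than the calculated value and counts as a hit.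

The distances are done, and I move on to the bonding. Bond orders are Wiberg bond orders in the IAO basis and charges are IAO charges, at B3LYP-D3(BJ)/def2-SVP. The saddle point carries a bond order of 0.46 for Si7-O1 at the transition state and a bond order of 0.47 for Si7-N9. The carbon atom between them has a bond order of 1.53 for N9-C5 and a bond order of 1.27 for C5-O1. Si7-O1 has made 59% of its change in bond order. Si7-N9 has made 46% of its change in bond order. On average the two forming and breaking bonds stand at 52% of their change in bond order, and the calculation adds a synchronicity of 0.87 at the transition state.

Now the look of the transition state. The blind forecast that the transition state would be central holds: this is a central transition state.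

I check the charges, atom by atom. Silicon shows a charge of 0.75 e on Si7 at the reactant end of the path and a charge of 0.78 e on Si7 at the transition state. Nitrogen shows a charge of -0.43 e on N9 at the reactant end of the path and a charge of -0.34 e on N9 at the transition state. Oxygen shows a charge of -0.48 e on O1 at the reactant end of the path and a charge of -0.53 e on O1 at the transition state.

Only the energies remain. The level is ωB97M-V/def2-TZVP//B3LYP-D3(BJ)/def2-SVP in the gas phase and the energies are given in electronic energy, unless something else is named; a barrier is counted from the reactant at its lowest located minimum. For the balance of the two sides I note a reaction energy in electronic energy between the separate, relaxed molecules of the two sides at ωB97M-V/def2-TZVP//B3LYP-D3(BJ)/def2-SVP in the gas phase that comes to 2.9 kcal/mol.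

Now the height of the climb. The calculation gives a barrier of 10.8 kcal/mol in electronic energy above the reactant at its lowest located minimum at ωB97M-V/def2-TZVP//B3LYP-D3(BJ)/def2-SVP in the gas phase. The blind forecast of 24.0 kcal/mol for the barrier in electronic energy above the reactant at its lowest located minimum at ωB97M-V/def2-TZVP//B3LYP-D3(BJ)/def2-SVP in the gas phase lies 13.2 kcal/mol over the calculated value.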